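The question is which bonds change in the step `N#CC[N:3]=[N+:7]=[N-:9].CC(=O)c1ccc([C:8]#[C:6]C)cc1>>CC(=O)c1ccc(-[c:8]2[n:3](CC#N)[n:7][n:9][c:6]2C)cc1`, what barrier the calculation gives for it, and what that barrier says for a next step of its class. N3, the end of the azide chain that is bonded to carbon, bears a cyanomethyl group: a methylene carbon joined to a cyano group. Next to it stands N7, the central nitrogen, with a formal positive charge. N9, the other end of the chain, has a formal negative charge and bears no substituent. The alkyne's two carbons are C8 and C6. C8 bears a phenyl ring, which carries an acetyl group para to C8, and C6 bears a methyl group. As drawn, from left to right, this step is a 1,3-dipolar cycloaddition of an azide to an alkyne. Two bonds form, N3-C8 and N9-C6, and each joins one end of the azide chain to one carbon of the alkyne. The aryl-bearing carbon takes the substituted nitrogen, and the methyl-bearing carbon takes the unsubstituted terminal nitrogen. N3-N7 and N7-N9 are drawn as double bonds in the azide, and C8-C6 is drawn as a triple bond in the alkyne. In the product all three are bonds of a new five-membered triazole ring with three adjacent nitrogens and two carbons, and the formal charges are gone. N3 keeps its cyanomethyl group as a ring substituent, C8 its aryl group and C6 its methyl group, while N7 and N9 are bare ring nitrogens. Electronic energies in the gas phase, barriers from the complex of the two partners; both levels on geometries from B3LYP-D3(BJ)/def2-SVP. At B3LYP-D3(BJ)/def2-SVP this step's barrier is 21.4 kcal/mol, at ωB97M-V/def2-TZVP 24.9 kcal/mol: a move by +3.5 kcal/mol. That move has a median of +3.9 kcal/mol in its class (93 steps computed alike) and runs from +3.0 kcal/mol to +5.0 kcal/mol in eight of ten: this step lies inside that span. The barrier at ωB97M-V/def2-TZVP of a next step computed alike is estimated by its barrier at B3LYP-D3(BJ)/def2-SVP with the class's median added, give or take 1.1 kcal/mol: in the class itself that held for eight of ten or more of the steps. With no median added, this step's two barriers, 21.4 kcal/mol and 24.9 kcal/mol, are 3.5 kcal/mol apart; the sum with the median is 25.3 kcal/mol, 0.4 kcal/mol the distance left: within the allowance. This step is one of the 93 steps counted.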